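`CC(C)O/[CH:8]=[CH:2]\[CH2:3][O:9][C:1]#[N:4]>>CC(C)O[C@@H:8]([CH:2]=[CH2:3])[N:4]=[C:1]=[O:9]`

`Brc1ccc(/[CH:8]=[CH:2]\[CH2:3][O:9][C:1]#[N:4])cc1>>Brc1ccc([C@@H:8]([N:4]=[C:1]=[O:9])[CH:2]=[CH2:3])cc1`

Read from left to right, both reactions drawn here are of one class: each is a [3,3]-sigmatropic rearrangement of an allylic cyanate or thiocyanate to an isocyanate or isothiocyanate.

One change separates the two structures: the group on C8. The isopropoxy member has an isopropoxy group there, attached through its oxygen; the 4-bromophenyl member has a benzene ring attached directly through a ring carbon, with bromine at the para position. Everything else is shared. Each reactant is an allylic cyanate: C8 is double-bonded to C2, C2 is bonded to the methylene carbon C3, C3 to O9, and O9 to the cyano group, with C1 triple-bonded to N4. In the reaction N4-C8 forms and O9-C3 breaks. C2-C8 drops to a single bond and C3-C2 rises to a double bond. At the other end of the chain, C1-O9 rises to a double bond and N4-C1 goes from triple to double. The reacting atoms N4, C1, O9, C3, C2 and C8 form a ring of six atoms at the transition state. Note where the changed group stands: right on C8, an atom that gains a bond, the new one to N4. Each product is an isocyanate. C8 ends up carrying hydrogen, the changed group, N4 and a vinyl group made of C2 and the terminal methylene C3.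

Two barriers that lie 1.0 kcal/mol or less apart count as too close to call; each structure is optimised at B3LYP-D3(BJ)/def2-SVP, and the harmonic frequencies are computed on it at the same level; the zero of both barriers is the reactant at its lowest located minimum; the numbers compared are barriers at B3LYP-D3(BJ)/def2-SVP in the gas phase; the free energies are for 298.15 K, each molecule taken as an ideal gas at 1 atm. For the isopropoxy member the barrier in electronic energy is 9.3 kcal/mol, for the 4-bromophenyl member it is 14.5 kcal/mol; the gap is 5.2 kcal/mol, and the lower barrier is the isopropoxy member's. The isopropoxy member comes to a barrier of 8.7 kcal/mol in free energy, the 4-bromophenyl member to one of 13.9 kcal/mol; between the two lies a gap of 5.2 kcal/mol, the isopropoxy member being the lower. The barriers move by -0.6 kcal/mol for the isopropoxy member and by -0.6 kcal/mol for the 4-bromophenyl member between electronic energy and free energy: taken as the 4-bromophenyl member's barrier less the isopropoxy member's, the gap is +5.2 kcal/mol before the change and after, the same to the tenth. Among 206 counted pairs that 148 reactions of the class form, the sizes of the moves have these medians: 0.6 kcal/mol for a barrier, 0.4 kcal/mol for a gap; for eight of ten gaps the move is 1.1 kcal/mol or less; where the gap is called in electronic energy, in 141 pairs, the order holds in free energy in 125, turns in none and is too close to call in 16; this pair is one of those counted. Turning to a further pair of the class, the gap in free energy is usually found within 1.1 kcal/mol of the gap in electronic energy; a barrier by itself moves by 0.6 kcal/mol in the median, more than a gap (0.4 kcal/mol) but less than twice as far; the 1.1 kcal/mol comes from the spread of the gaps' moves and says nothing of the error of the harmonic treatment. This pair's own move of the gap, 0.0 kcal/mol, lies within the 1.1 kcal/mol that covers eight cases of ten; the isopropoxy member has the lower barrier in electronic energy and in free energy alike: the order holds.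

How often such an estimate holds was counted on some computed cases of the class; for further cases it may hold less often.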